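`C[Si](C)(C)[N:5]=[N+:7]=[N-:1].Cl[C:6]#[CH:8]`

Let us start with what sits on the reacting atoms. On the left of the board we draw `C[Si](C)(C)[N:5]=[N+:7]=[N-:1]`: the trimethylsilyl group stands on N5, N7 sits in the middle, and N1 at the other end of the azide carries nothing. On the right stands a terminal alkyne, where C8 carries a hydrogen and C6 carries the group that varies: the chloro group in `[CH:8]#[C:6]Cl`, the ethyl group in `C#CCC`, the bromo group in `C#CBr` and the methylthio group in `C#CSC`. The varied group is bonded directly to a reacting carbon, and the azide stays the same throughout.

In every member two bonds form, N5-C8 and N1-C6, and the reacting atoms make a ring of five atoms at the transition state. For the chloro member we write the whole change as `C[Si](C)(C)[N:5]=[N+:7]=[N-:1].Cl[C:6]#[CH:8]>>C[Si](C)(C)[n:5]1[n:7][n:1][c:6](Cl)[cH:8]1`. We can sort the members by the atom that C6 holds: the chloro and bromo members put a halogen there, the methylthio member puts sulfur there, and the ethyl member puts carbon there.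

What would one say from the drawings alone? The forecaster reasoned that a halogen on C6 would pull density out of the triple bond and would leave C6 somewhat electrophilic for the attack by N1. The forecaster mistakenly reasoned that bromine should do this better than chlorine, though chlorine is the more electronegative of the two, and concluded that the bromo member should have the lowest barrier and that the chloro member should come next. The methylthio group should be a mixed case: sulfur might stabilise charge at C6, but its lone pairs should feed the triple bond and should make C6 less attractive to N1. The forecaster expected that this member would sit behind the two halogens. The ethyl group should raise the alkyne's empty orbital and should offer nothing in return, so the forecaster expected that the ethyl member would give the highest barrier.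

Now we want energies on the board. The level is ωB97M-V/def2-TZVP//B3LYP-D3(BJ)/def2-SVP in the gas phase and the energies are given in electronic energy, unless something else is named; a barrier is counted from the separated molecules. Next, the barriers themselves. The blind forecast that the barriers would rise in the order the bromo member, the chloro member, the methylthio member and the ethyl member does not hold: in rising order of the barrier in electronic energy above the separated molecules at ωB97M-V/def2-TZVP//B3LYP-D3(BJ)/def2-SVP in the gas phase: the methylthio member, 20.6 kcal/mol; the bromo member, 22.4 kcal/mol, and the ethyl member, 22.6 kcal/mol, and the chloro member, 23.0 kcal/mol, about the same. Across the four members we have a range of 2.4 kcal/mol between the lowest and the highest value of the barrier in electronic energy above the separated molecules at ωB97M-V/def2-TZVP//B3LYP-D3(BJ)/def2-SVP in the gas phase in the series.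

We now take other quantities one at a time and write each beside those barriers. What does the whole change from azide and alkyne to the ring come to in each member? In rising order of the reaction energy in electronic energy between the separate, relaxed molecules of the two sides at ωB97M-V/def2-TZVP//B3LYP-D3(BJ)/def2-SVP in the gas phase: the chloro member, -72.3 kcal/mol, and the bromo member, -71.7 kcal/mol, about the same; the ethyl member, -66.9 kcal/mol, and the methylthio member, -66.9 kcal/mol, about the same.

Now we go back to the saddle point and fix our conventions there. Charges are IAO charges and bond orders are Wiberg bond orders in the IAO basis, at B3LYP-D3(BJ)/def2-SVP. How far along are the four structures? The transition state is early in all four members. Which distances do we write down? We take the bond from N5 to C8 across the series: in rising order of the length of N5-C8 at the transition state: the methylthio member, 2.09 Å; the bromo member, 2.14 Å, and the chloro member, 2.15 Å, and the ethyl member, 2.16 Å, about the same.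

Next we set each member's two forming bonds side by side. With sulfur on C6, N1-C6 at the transition state of the methylthio member, 2.25 Å, is longer than N5-C8, 2.09 Å. Among the halogens, N5-C8 and N1-C6 are about equally far along at the transition state of the chloro member, and at the transition state of the bromo member, N5-C8 and N1-C6 are about equally far along. With carbon on C6, N5-C8 at the transition state of the ethyl member, 2.16 Å, and N1-C6, 2.16 Å, are about the same.

We finish at C6 itself, the atom that carries the varied group, and write the charge there for each member: in rising order of the charge on C6 at the transition state: the methylthio member, -0.23 e; the bromo member, -0.19 e; the chloro member, -0.13 e; the ethyl member, -0.04 e.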